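How much does the barrier of this step depend on the level of theory, when the structures stay the same?

Let us start with the bonds in `C/[N+:3]([CH2-:5])=[CH:2]\[C:1](C)=O.COC[C:9]#[C:4]C>>COC[C:9]1=[C:4](C)[CH2:5][N:3](C)[C@@H:2]1[C:1](C)=O`: C2-C9 forms and C5-C4 forms, and no bond is lost outright. Read the two partners carefully. In the first, N3 carries the formal positive charge and is double-bonded to C2, while C5 is a methylene end with the formal negative charge. C2 also bears an acetyl group, whose carbonyl carbon is C1, and N3 bears a methyl group. In the second partner, C9 and C4 are joined by a triple bond; C9 bears a methoxymethyl group and C4 a methyl group. C9-C4 is a double bond and C2-N3 a single bond in the product, which holds a five-membered ring of C2, N3, C5, C4 and C9.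

As drawn, from left to right, this step is a 1,3-dipolar cycloaddition of an azomethine ylide to an alkyne.

The saddle point, in which the acetyl carbonyl group is s-cis to the reacting C2-N3 double bond, and the minima on both sides were optimised at B3LYP-D3(BJ)/def2-SVP, in the gas phase. Every other level is a single point on those structures. What does each of those levels do to the barrier? How high is the barrier at each one? And what reaction energy belongs to each?

Here the level is B3LYP-D3(BJ)/def2-SVP in the gas phase, energies are told in electronic energy and a barrier is measured from the separated molecules, save where something else is named.

Start with the two single points whose names begin like that of the geometry's own level. For the first of them, with B3LYP-D3(BJ)/def2-SVP as the reference, B3LYP/6-31G(d)//B3LYP-D3(BJ)/def2-SVP gives a barrier, counted from the separated molecules, that is 8.5 kcal/mol higher, in electronic energy in the gas phase. For the second, with B3LYP-D3(BJ)/def2-SVP as the reference, B3LYP-D3(BJ)/def2-TZVP//B3LYP-D3(BJ)/def2-SVP gives a barrier, counted from the separated molecules, that is 2.9 kcal/mol higher, in electronic energy in the gas phase.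

Two single points remain, and their names share a different functional. For the first of that pair, with B3LYP-D3(BJ)/def2-SVP as the reference, ωB97X-D/6-311+G(d,p)//B3LYP-D3(BJ)/def2-SVP gives a barrier, counted from the separated molecules, that is 3.0 kcal/mol higher, in electronic energy in the gas phase. For the second, with B3LYP-D3(BJ)/def2-SVP as the reference, ωB97X-D/def2-TZVP//B3LYP-D3(BJ)/def2-SVP gives a barrier, counted from the separated molecules, that is 4.5 kcal/mol higher, in electronic energy in the gas phase.

Now for the barriers themselves, in the same order. The optimised structures start us off with a barrier of 2.1 kcal/mol at B3LYP-D3(BJ)/def2-SVP in the gas phase, in electronic energy, above the separated molecules. The first single point gives a barrier of 10.6 kcal/mol at B3LYP/6-31G(d)//B3LYP-D3(BJ)/def2-SVP in the gas phase, in electronic energy, above the separated molecules. Next comes a barrier of 5.0 kcal/mol at B3LYP-D3(BJ)/def2-TZVP//B3LYP-D3(BJ)/def2-SVP in the gas phase, in electronic energy, above the separated molecules. The third single point yields a barrier of 5.1 kcal/mol at ωB97X-D/6-311+G(d,p)//B3LYP-D3(BJ)/def2-SVP in the gas phase, in electronic energy, above the separated molecules. The fourth brings a barrier of 6.6 kcal/mol at ωB97X-D/def2-TZVP//B3LYP-D3(BJ)/def2-SVP in the gas phase, in electronic energy, above the separated molecules.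

The far end of the path is the ring product, so take the same order once more. The step starts here with a reaction energy of -72.2 kcal/mol at B3LYP-D3(BJ)/def2-SVP in the gas phase, in electronic energy, between the separate, relaxed molecules of the two sides. The first single point has a reaction energy of -63.3 kcal/mol at B3LYP/6-31G(d)//B3LYP-D3(BJ)/def2-SVP in the gas phase, in electronic energy, between the separate, relaxed molecules of the two sides. The second comes out with a reaction energy of -64.1 kcal/mol at B3LYP-D3(BJ)/def2-TZVP//B3LYP-D3(BJ)/def2-SVP in the gas phase, in electronic energy, between the separate, relaxed molecules of the two sides. Then we reach a reaction energy of -76.3 kcal/mol at ωB97X-D/6-311+G(d,p)//B3LYP-D3(BJ)/def2-SVP in the gas phase, in electronic energy, between the separate, relaxed molecules of the two sides. The series closes with a reaction energy of -74.2 kcal/mol at ωB97X-D/def2-TZVP//B3LYP-D3(BJ)/def2-SVP in the gas phase, in electronic energy, between the separate, relaxed molecules of the two sides.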